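The groups at the reacting atoms can be read straight off the drawing: `C[C:4](/[CH:8]=[C:1](/OC(F)(F)F)[CH:9]=[CH2:6])=[C:5]=O>>C[C:4]1=[CH:8][C:1](OC(F)(F)F)=[CH:9][CH2:6][C:5]1=O`. The step drawn here, read from left to right, is a six-electron ring closure of a dienylketene to a cyclohexa-2,4-dienone. The reactant is an open chain with a different unit at each end. At one end stands the ketene: C5 carries the oxygen by a double bond and is double-bonded to C4, and C4 carries a methyl group. At the other end stands a vinyl group: C6 is a methylene end, double-bonded to C9, and C9 bears one hydrogen. C4 is joined by a single bond to C8, which bears one hydrogen and is double-bonded to C1. C1 bears the trifluoromethoxy group and is joined by a single bond to C9. In the step, C5-C6 forms and closes a six-membered carbon ring, with C5 now a ring carbonyl carbon and C6 a ring methylene. C4-C8 and C1-C9 each rise to a double bond, while C5-C4, C8-C1 and C9-C6 each drop to a single bond. Barriers from the reactant at its lowest located minimum, in electronic energy, in the gas phase, on geometries optimised at B3LYP-D3(BJ)/def2-SVP. 14.4 kcal/mol at M06-2X/def2-TZVP, 13.7 kcal/mol at ωB97M-V/def2-TZVP: this step's barrier moves by -0.7 kcal/mol between the two. Eight of ten of the 115 steps of its class computed alike show a move between -1.1 kcal/mol and -0.4 kcal/mol, with a median of -0.7 kcal/mol: this step lies inside that span. What carries over to a next step computed alike is the barrier at M06-2X/def2-TZVP plus the class's median, with an allowance of 0.4 kcal/mol, as an estimate of the barrier at ωB97M-V/def2-TZVP: eight of ten or more of the counted steps lay inside. Taken as it is, this step's barrier at M06-2X/def2-TZVP misses the one at ωB97M-V/def2-TZVP by 0.7 kcal/mol; the class's median added gives a sum of 13.7 kcal/mol, 0.0 kcal/mol away: within the allowance. The 115 steps counted include this step.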